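Student: This bridged molecule gives up dinitrogen; what can I read off its drawing, and what number goes with such a step?

Tutor: In `CC(=O)OC[C@H]1[C@H](C)[C@@H:3]2[CH:5]=[N:8][C@@:7]1(C)[N:1]=[N:4]2>>CC(=O)OC[C@H]1[C@H](C)[CH:3]=[CH:5][N:8]=[C:7]1C.[N:4]#[N:1]`, the reacting carbons C7 and C3 are the two bridgeheads of the left-hand molecule. C7 carries a methyl group, and its unlabelled ring neighbour carries an acetoxymethyl group, a methylene joined to the oxygen of an acetate ester. C3 carries one hydrogen, and its unlabelled ring neighbour carries a methyl group.

The step drawn here, read from left to right, is a retro-Diels-Alder loss of dinitrogen from the bridged adduct of an azine and an alkene or allene.

The left side is a single molecule with three two-atom bridges between C3 and C7: N1 and N4 form one, C5 and N8 form another, and the two substituted carbons form the remaining one. The right side holds two molecules. One is dinitrogen, built from N1 and N4. The other is a six-membered ring made of C3, C5, N8, C7 and the two substituted carbons.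

Two bonds break, C7-N1 and N4-C3, and these are the bonds that tie N1 and N4 to the carbon skeleton. Every bond on the right joins a pair of atoms already bonded on the left. N1-N4, a double bond on the left, is a triple bond in dinitrogen. In the ring, C5-N8 drops to a single bond, while C7-N8 and C3-C5 each rises to a double bond. C3 and C7 are drawn as stereocentres on the left; on the right, each is a doubly bonded ring atom with no stereo mark.

In this class one molecule becomes two; a single level serves throughout, B3LYP-D3(BJ)/def2-SVP in the gas phase, for geometries and harmonic frequencies too; both reaction energies are differences between the separate, relaxed molecules of the two sides, product side less reactant side; each species counts as an ideal gas at 1 atm, 298.15 K.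

The correction of this step is -16.4 kcal/mol: its reaction energy is -30.3 kcal/mol in electronic energy and -46.7 kcal/mol in free energy.

-14.2 kcal/mol is the entropy term by itself: splitting one molecule into two trades vibration for translation and rotation; the rest of the correction, -2.2 kcal/mol, is zero-point energy and thermal enthalpy.

Class aside, over 8,144 computed steps in which one molecule becomes two, none larger than 24 non-hydrogen atoms, around a median of -15.1 kcal/mol, four in five of the corrections lie from -17.1 kcal/mol to -13.3 kcal/mol; a step of an unknown class can go by this: take 15.1 kcal/mol off its electronic reaction energy, give or take 2.0 kcal/mol. That margin comes from the steps counted, most of which lose a small molecule, and does not hold for every class: many steps that split a molecule take off about 18 kcal/mol.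

-15.3 kcal/mol is the median correction of 538 counted steps of this one class; four in five of them lie from -15.8 kcal/mol to -14.9 kcal/mol; this step's own correction lies under that range.

The reaction energy in free energy of a further step of this class is estimated by its electronic reaction energy less 15.3 kcal/mol, the margin being 0.5 kcal/mol (how far that range reaches from its median); neither margin says how accurate a reaction energy is at this level: each measures the spread of the correction.

On this step the coarser rule gives -45.4 kcal/mol against -46.7 kcal/mol computed: 1.3 kcal/mol apart, inside the coarser rule's margin of 2.0 kcal/mol.

By the class's median, -30.3 kcal/mol less 15.3 kcal/mol, the estimate for this step is -45.6 kcal/mol: a gap of 1.1 kcal/mol to the computed -46.7 kcal/mol, outside the class's margin of 0.5 kcal/mol; the nearer estimate is the class's.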